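Two bonds have to be made in `C/[N+:5]([O-:6])=[CH:3]/C#N.C/[N:4]=[CH:7]/CC(F)(F)F>>C[N:5]1[O:6][N:4](C)[C@H:7](CC(F)(F)F)[C@H:3]1C#N`: C3-C7 and O6-N4. Two drawn double bonds have to give way as well: C3-N5 and C7-N4 each drop to a single bond. C3 carries the cyano group, C7 a trifluoroethyl group, and N4 and N5 a methyl group each. O6 starts with a formal negative charge beside the positive N5. N5, O6, N4, C7 and C3 end up in one ring of five atoms.

The step drawn here, read from left to right, is a 1,3-dipolar cycloaddition of a nitrone to an imine. This way round is one of two ways in which these two partners could add; calculation alone does not settle which way such partners take in an experiment.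

The transition state here is exo. What has to be known before anyone quotes a barrier for it? How high does it stand, in which kind of energy, counted from where, and by which level of theory? Does one saddle point carry one number or several?

For the opening number, here the level is ωB97M-V/def2-TZVP//B3LYP-D3(BJ)/def2-SVP in the gas phase, energies are told in electronic energy and a barrier is measured from the separated molecules, save where something else is named. The calculation finds a barrier that comes to 25.3 kcal/mol above the separated molecules, in electronic energy at ωB97M-V/def2-TZVP//B3LYP-D3(BJ)/def2-SVP in the gas phase.

Is bare electronic energy the whole account? Zero-point energy is the vibrational energy that a molecule keeps even at absolute zero. Counting it brings a barrier that comes to 26.8 kcal/mol above the separated molecules, in electronic energy with zero-point energy at ωB97M-V/def2-TZVP//B3LYP-D3(BJ)/def2-SVP in the gas phase. What does enthalpy say? Here the step has a barrier that comes to 26.1 kcal/mol above the separated molecules, in enthalpy at ωB97M-V/def2-TZVP//B3LYP-D3(BJ)/def2-SVP in the gas phase.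

And once free energy is the currency? The saddle point then carries a barrier that comes to 40.7 kcal/mol above the separated molecules, in free energy (harmonic, 1 atm) at ωB97M-V/def2-TZVP//B3LYP-D3(BJ)/def2-SVP in the gas phase. Does the handling of the low modes matter? Treating them differently brings a barrier that comes to 41.1 kcal/mol above the separated molecules, in free energy (low modes after Grimme, 1 atm) at ωB97M-V/def2-TZVP//B3LYP-D3(BJ)/def2-SVP in the gas phase. What of the standard state? With that choice changed, the harmonic treatment brings a barrier that comes to 38.8 kcal/mol above the separated molecules, in free energy (harmonic, 1 M) at ωB97M-V/def2-TZVP//B3LYP-D3(BJ)/def2-SVP in the gas phase. Both changes at once leave a barrier that comes to 39.2 kcal/mol above the separated molecules, in free energy (low modes after Grimme, 1 M) at ωB97M-V/def2-TZVP//B3LYP-D3(BJ)/def2-SVP in the gas phase.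

One question remains open: what happens to the electronic barrier when the geometries stay fixed and only the level changes? Level after level on the same structures (the saddle point and the minima on both sides, from B3LYP-D3(BJ)/def2-SVP), the barrier in electronic energy above the separated molecules in the gas phase reads 20.0 kcal/mol at B3LYP-D3(BJ)/def2-SVP, 19.0 kcal/mol at B3LYP-D3(BJ)/6-31G(d), 20.3 kcal/mol at M06-2X/6-31G(d), 24.0 kcal/mol at PBE0-D3(BJ)/def2-TZVP and 25.3 kcal/mol at ωB97M-V/def2-TZVP.

How does each of these stand against the level that produced the geometries? Set against B3LYP-D3(BJ)/def2-SVP, B3LYP-D3(BJ)/6-31G(d)//B3LYP-D3(BJ)/def2-SVP moves the barrier, counted from the separated molecules, by 1.0 kcal/mol: the two values count as about the same; both barriers are in electronic energy in the gas phase. Set against B3LYP-D3(BJ)/def2-SVP, M06-2X/6-31G(d)//B3LYP-D3(BJ)/def2-SVP moves the barrier, counted from the separated molecules, by 0.3 kcal/mol: the two values count as about the same; both barriers are in electronic energy in the gas phase. Set against B3LYP-D3(BJ)/def2-SVP, PBE0-D3(BJ)/def2-TZVP//B3LYP-D3(BJ)/def2-SVP raises the barrier, counted from the separated molecules, by 4.0 kcal/mol; both barriers are in electronic energy in the gas phase.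

Where does the step lead, once the ring is closed? The step ends on a reaction energy that comes to 8.6 kcal/mol between the minima at the two ends of the path, in electronic energy at ωB97M-V/def2-TZVP//B3LYP-D3(BJ)/def2-SVP in the gas phase. The calculation also shows a reaction energy that comes to 17.8 kcal/mol between the minima at the two ends of the path, in electronic energy at B3LYP-D3(BJ)/def2-SVP in the gas phase.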